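`COc1cccc(/[C:2](C)=[S+:3]/[O-:7])c1.FC(F)(F)[C:6]#[CH:8]`

The ring of five atoms in which the bonds change runs from C2 to S3, on to O7, C6 and C8, and back to C2. Three of these atoms come from `COc1cccc(/[C:2](C)=[S+:3]/[O-:7])c1` and two from `FC(F)(F)[C:6]#[CH:8]`. In the sulfur-containing molecule, C2 is double-bonded to S3, and S3 carries O7 through a single bond, with a formal positive charge on S3 and a formal negative charge on O7. C2 holds two other groups, a methyl group and an aryl ring. That ring bears a methoxy group meta to the ring carbon attached to C2. As drawn, the aryl ring stands trans to O7 across the double bond, and the methyl group stands cis to O7. The other molecule is a terminal alkyne: C6 and C8 are joined by a triple bond, C8 carries a hydrogen atom, and C6 carries a trifluoromethyl group. Two bonds form in the reaction. C2-C8 joins the carbon bearing the methyl and aryl groups to the hydrogen-bearing end of the alkyne, and O7-C6 joins the oxygen end of the three-atom unit to the carbon bearing the trifluoromethyl group. At the same time as these bonds form, C2-S3 drops to a single bond and C8-C6 drops to a double bond. The product is `COc1cccc([C@:2]2(C)[S:3][O:7][C:6](C(F)(F)F)=[CH:8]2)c1`, a neutral five-membered ring in which sulfur and oxygen are neighbours. In it, C2 is a stereocentre bonded to S3, C8, the methyl group and the aryl ring, which keeps its methoxy group. C8 keeps its hydrogen atom, and C6 holds O7 and the trifluoromethyl group. As drawn, this reaction is a 1,3-dipolar cycloaddition of a sulfine (a thiocarbonyl oxide) to an alkyne; a card of that class is counted over 43 such reactions that we have computed ourselves, each with a path that joins its two ends; all of them are computed here along the path that bonds the substituted carbon of the alkyne to the oxygen end of the dipole, and vary in the group trans to the oxygen on the thiocarbonyl S-oxide's methyl-bearing carbon and in the group on the triple bond. A barrier counts from the separated molecules; all energies are electronic, at ωB97M-V/def2-TZVP//B3LYP-D3(BJ)/def2-SVP in the gas phase. Eight of ten barriers of the card lie between 18.5 kcal/mol and 23.8 kcal/mol; the median is 21.2 kcal/mol. As an estimate for a member left out, the median of the others has a mean absolute error of 1.7 kcal/mol; for 60% of the members it lies within two kcal/mol. Left out in its turn, this reaction is given 21.3 kcal/mol. The barrier from the calculation itself is 18.9 kcal/mol. Against the card's middle eight tenths this barrier lies inside the span. The estimate came out 2.4 kcal/mol too high, a miss larger than the card's mean error of 1.7 kcal/mol. At the saddle point, for C2-C8 the card's middle eight tenths run from 2.06 Å to 2.26 Å, the card's estimate is 2.11 Å, the calculated length 2.26 Å; for O7-C6 the card's middle eight tenths run from 2.08 Å to 2.44 Å, the card's estimate is 2.28 Å, the calculated length 2.08 Å. Judged by how far the bond changes have come, the transition state is early.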